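The bonds that change in `O=[C:4]1[CH2:2][C@:5](c2ccccc2)(c2ccccc2F)[O:6]1>>O=[C:4]=[O:6].Fc1ccccc1[C:5](c1ccccc1)=[CH2:2]` are C2-C4, C5-O6, C2-C5 and O6-C4. C2-C4 and C5-O6 have to break. C2-C5 rises to a double bond, and O6-C4 rises to a double bond. As drawn, from left to right, this step is a loss of carbon dioxide from a beta-lactone ([2+2] cycloreversion to an alkene).

What exactly does the drawing give? The reactant `O=[C:4]1[CH2:2][C@:5](c2ccccc2)(c2ccccc2F)[O:6]1` holds a four-membered ring, and one ring carbon carries a phenyl group and a fluorophenyl group. That carbon is C5, bonded to C2 and O6; C4 sits between C2 and O6 and bears the carbonyl oxygen. The phenyl and fluorophenyl groups stay on C5 on both sides of the arrow, and the carbonyl oxygen keeps its drawn double bond to C4, so neither needs a question. On the right stand carbon dioxide `O=[C:4]=[O:6]`, made of C4, O6 and that carbonyl oxygen, and the alkene `[CH2:2]=[C:5](c1ccccc1)c1ccccc1F`, with C2 and C5 joined by the double bond. C2-C4 and C5-O6 share no atom.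

What has to be known beyond that drawing? How high is the barrier? Where along the path does the transition state lie? Do C2-C4 and C5-O6 break together, or one after the other? The structures leave all of this open, and each answer has to come from the calculation.

Before any energy can mean something, its terms have to be fixed: barriers are counted from the minimum at the reactant end of the path; unless something else is named they are given in electronic energy, in the gas phase, at B3LYP-D3(BJ)/def2-SVP. The same care applies to bonds: the bond orders are of Wiberg's kind, in the IAO basis.

Is there a stop on the way, some intermediate between the two ends? In the calculation, the path runs in one stage.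

How far has each of the two ring bonds gone at the saddle point? 56% into the stretch of the path in which the bonds change, the electronic energy at B3LYP-D3(BJ)/def2-SVP in the gas phase stands at 29.7 kcal/mol above the minimum at the reactant end of the path; C2-C4 is 1.67 Å long (bond order 0.71), C5-O6 is 2.31 Å long (0.13).

One level alone is one opinion, and the height deserves a second. The step has to clear a barrier in electronic energy above the minimum at the reactant end of the path at B3LYP-D3(BJ)/def2-SVP in the gas phase that comes to 29.7 kcal/mol. Beside it stands a barrier in electronic energy above the minimum at the reactant end of the path at ωB97M-V/def2-TZVP//B3LYP-D3(BJ)/def2-SVP in the gas phase that comes to 36.9 kcal/mol.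

Where, then, does that place the transition state? Judged by how far the bond changes have come, the transition state is central.

And the pair of ring bonds: do they go at once? Along the path C5-O6 changes before C2-C4. A sceptic asks for the places as well: C5-O6 is half changed at 35% of the stretch of the path in which the bonds change, and C2-C4 is half changed at 68% of that stretch.

What remains to inspect is the same pair of ring bonds at a point past the saddle. 96% into the stretch of the path in which the bonds change, the electronic energy at B3LYP-D3(BJ)/def2-SVP in the gas phase stands at 5.4 kcal/mol above the minimum at the reactant end of the path; C2-C4 is 2.22 Å long (bond order 0.11), C5-O6 is 2.54 Å long (0.01). The point at 96% of that stretch is not the path's end: its energy stands 20.1 kcal/mol above the minimum at the product end of the path. The step carries a reaction energy of -14.7 kcal/mol in electronic energy between the minima at the two ends of the path at B3LYP-D3(BJ)/def2-SVP in the gas phase.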